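`COC(=O)OC[C:2]1([Cl:3])[N:8]=[N:6]1>>COC(=O)OC[C:2][Cl:3].[N:8]#[N:6]`

`CC(=O)C[C:2]1([Cl:3])[N:8]=[N:6]1>>CC(=O)C[C:2][Cl:3].[N:8]#[N:6]`

The two reactions shown share their class: either one, taken from left to right as drawn, is a loss of dinitrogen from a diazirine to a carbene.

The single change between the two structures is one group: a methoxycarbonyloxy group in the methoxycarbonyloxy member, an acetyl group in the acetyl member. On the left-hand side of each reaction stands one molecule, built on a three-membered ring of C2, N6 and N8. C2 is the ring carbon, and it bears Cl3 and a methylene carbon outside the ring. On the right-hand side of each reaction stand two molecules: the carbene, in which C2 has no bond to nitrogen, and dinitrogen, made of N8 and N6 alone. C2-N8 and C2-N6 break, and the ring is gone with them. N8-N6 is drawn as a double bond on the left-hand side and as a triple bond on the right-hand side. The changed group stands on the methylene carbon on both sides of each reaction: through its oxygen atom in the methoxycarbonyloxy member, through its carbonyl carbon in the acetyl member. The methylene carbon separates the group from C2, so the group is bonded to no atom whose bonds change.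

Two reaction energies within 1.0 kcal/mol of each other are too close to call; otherwise the more negative one is named as the lower; right-hand side less left-hand side, taken between the separate, relaxed molecules of the two sides: that is either member's reaction energy; the same structures, those optimised at B3LYP-D3(BJ)/def2-SVP, are used at both levels; what is compared throughout is the electronic reaction energy in the gas phase. The methoxycarbonyloxy member's reaction energy at B3LYP-D3(BJ)/def2-SVP amounts to 11.4 kcal/mol, the acetyl member's to 13.7 kcal/mol: a difference of 2.3 kcal/mol, and the methoxycarbonyloxy member lies lower. At ωB97M-V/def2-TZVP the reaction energy of the methoxycarbonyloxy member is 5.4 kcal/mol and that of the acetyl member 7.5 kcal/mol; the two differ by 2.1 kcal/mol, with the methoxycarbonyloxy member the lower. The acetyl member's reaction energy less the methoxycarbonyloxy member's equals the energy of an exchange on paper, in which the acetyl member's reaction runs forwards and the methoxycarbonyloxy member's backwards. The step from B3LYP-D3(BJ)/def2-SVP to ωB97M-V/def2-TZVP changes the reaction energy of the methoxycarbonyloxy member by -6.0 kcal/mol and that of the acetyl member by -6.2 kcal/mol; that takes the difference from +2.3 kcal/mol to +2.1 kcal/mol: a change of 0.2 kcal/mol. For 102 pairs from 78 reactions of the class, 0.4 kcal/mol is the median size of a difference's change, 6.2 kcal/mol that of a reaction energy's shift; in eight pairs out of ten the change is 0.9 kcal/mol or less; a lower member can be named at B3LYP-D3(BJ)/def2-SVP in 64 pairs: at ωB97M-V/def2-TZVP the same member is lower in 55, the other in none, and the call is too close in 9; this pair was itself counted. In the case of one more pair from this class, no correction is applied: the difference at B3LYP-D3(BJ)/def2-SVP is taken over at ωB97M-V/def2-TZVP, and eight times out of ten that misses by 0.9 kcal/mol or less; of the 64 ranked pairs the ranking survives in 55; single reaction energies are shifted at least twice as much, 6.2 kcal/mol against 0.4 kcal/mol in the median; what is measured is the change of level, not the error of either level. This pair: a change of 0.2 kcal/mol in the difference, within the 0.9 kcal/mol that covers eight pairs in ten; the methoxycarbonyloxy member stays the lower member, at B3LYP-D3(BJ)/def2-SVP and at ωB97M-V/def2-TZVP.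

How often such an estimate holds was counted on some computed cases of the class; for further cases it may hold less often.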